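Let us begin with what sits on the reacting atoms in `CC(=O)O[C:7]([CH:2]=[CH2:4])=[CH2:5].CC/[CH:9]=[N:1]/C>>CC[C@@H:9]1[CH2:5][C:7](OC(C)=O)=[CH:2][CH2:4][N:1]1C`. C7 carries the acetoxy group and stands next to the methylene end C5. C2 links C7 to the other methylene end, C4. On the imine, C9 bears an ethyl group and N1 a methyl group. Two new bonds form, C5-C9 and C4-N1, and a ring of six atoms closes. C7-C2 rises to a double bond, while C5-C7, C2-C4 and C9-N1 drop to single bonds.

The step drawn here, read from left to right, is a hetero-Diels-Alder reaction of a diene with a heterodienophile.

From the structures one would expect the oxygen on C7 to raise the electron density of the diene. The forecaster reasoned that the imine would be a poor partner, with no acid or withdrawing group to activate it. It concluded that the gap between the interacting orbitals would stay wide. For the overall energy, the forecaster reasoned that two pi bonds would be traded for two sigma bonds. It thought that a carbon-nitrogen pi bond would be lost at less gain than a carbon-carbon one. The step should then run downhill by less than an all-carbon case would.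

Now we fix our terms on the board: here the level is ωB97M-V/def2-TZVP//B3LYP-D3(BJ)/def2-SVP in the gas phase, energies are told in electronic energy and a barrier is measured from the separated molecules, save where something else is named. The transition state computed for this step is the endo one; the exo one lies lower in energy. The calculation finds a 25.5 kcal/mol barrier in electronic energy above the separated molecules at ωB97M-V/def2-TZVP//B3LYP-D3(BJ)/def2-SVP in the gas phase. The blind forecast of 27.0 kcal/mol for the barrier in electronic energy above the separated molecules at ωB97M-V/def2-TZVP//B3LYP-D3(BJ)/def2-SVP in the gas phase turned out 1.5 kcal/mol too high, which counts as a hit.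

Let us walk along the kinds of energy from this bare value. The next entry on our board is a 27.5 kcal/mol barrier in electronic energy with zero-point energy above the separated molecules at ωB97M-V/def2-TZVP//B3LYP-D3(BJ)/def2-SVP in the gas phase. Beside it we write a 26.5 kcal/mol barrier in enthalpy above the separated molecules at ωB97M-V/def2-TZVP//B3LYP-D3(BJ)/def2-SVP in the gas phase.

The free energy of activation is the free energy of the transition state minus that of the starting molecules.

The harmonic treatment gives a 41.9 kcal/mol barrier in free energy (harmonic, 1 atm) above the separated molecules at ωB97M-V/def2-TZVP//B3LYP-D3(BJ)/def2-SVP in the gas phase. Handling the low modes differently gives a 42.0 kcal/mol barrier in free energy (low modes after Grimme, 1 atm) above the separated molecules at ωB97M-V/def2-TZVP//B3LYP-D3(BJ)/def2-SVP in the gas phase. A change of standard state brings us to a 40.0 kcal/mol barrier in free energy (harmonic, 1 M) above the separated molecules at ωB97M-V/def2-TZVP//B3LYP-D3(BJ)/def2-SVP in the gas phase. The same change with the other low-mode treatment brings a 40.1 kcal/mol barrier in free energy (low modes after Grimme, 1 M) above the separated molecules at ωB97M-V/def2-TZVP//B3LYP-D3(BJ)/def2-SVP in the gas phase.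

So far our count begins at the separated molecules. The two partners also form a complex at the reactant end of the path, and that minimum is a starting point of its own. Here we write a 29.0 kcal/mol barrier in electronic energy above the complex of the two partners at ωB97M-V/def2-TZVP//B3LYP-D3(BJ)/def2-SVP in the gas phase. Under it goes a 32.9 kcal/mol barrier in free energy (low modes after Grimme, 1 atm) above the complex of the two partners at ωB97M-V/def2-TZVP//B3LYP-D3(BJ)/def2-SVP in the gas phase.

Where does the step lead? We write down a -35.2 kcal/mol reaction energy in electronic energy between the separate, relaxed molecules of the two sides at ωB97M-V/def2-TZVP//B3LYP-D3(BJ)/def2-SVP in the gas phase. On the overall energy change, the blind forecast of -24.0 kcal/mol for the reaction energy in electronic energy between the separate, relaxed molecules of the two sides at ωB97M-V/def2-TZVP//B3LYP-D3(BJ)/def2-SVP in the gas phase turned out 11.2 kcal/mol too high. The path has a -31.5 kcal/mol reaction energy in electronic energy between the minima at the two ends of the path at ωB97M-V/def2-TZVP//B3LYP-D3(BJ)/def2-SVP in the gas phase. It also has a -29.7 kcal/mol reaction energy in electronic energy between the minima at the two ends of the path at B3LYP-D3(BJ)/def2-SVP in the gas phase.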